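Notes to self on the double hydrogen shift `CN(C)[C:7](=[CH2:2])[CH:8](C)[OH:4]>>CN(C)[CH:7]([CH3:2])[C:8](C)=[O:4]`. What the forecaster could see: the two drawn structures, the list of bonds that change, the level and the medium. What it could not see: any number from the calculation.

The structures first. The reactant `[CH2:2]=[C:7]([CH:8](C)[OH:4])N(C)C` has a dimethylamino group on C7, a double bond from C7 to the methylene carbon C2, and next door the carbon C8, which bears a methyl group, H8 and the hydroxyl group made of O4 and H4. In the product `C[C:8](=[O:4])[CH:7]([CH3:2])N(C)C` C8 is a ketone carbon, C7 bears the former H8, and C2 has become a methyl group that holds the former H4. Four bonds to hydrogen change: C7-H8 forms, C2-H4 forms, C8-H8 breaks, O4-H4 breaks. Between the drawn structures C8-O4 rises to a double bond and C7-C2 drops to a single bond. The six reacting atoms form one ring at the transition state.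

Now the forecast. The forecaster reasoned that the hydroxyl group would hand H4 as a proton to C2, and that this would build iminium character at C7. It reasoned that the developing alkoxide at O4 would push H8 as a hydride onto C7. The forecaster thought that the amino group would support positive character at C7 and that the oxygen lone pair would support the cationic character left at C8. The forecaster pictured both transfers squeezed into one compact cyclic arrangement, which it expected to cost energy. The forecaster judged that the new carbonyl bond should make the product the more stable side, so the transition state should not sit late. It expected H8 to bridge C8 and C7 near the symmetric point, and it expected the forming bond to be only slightly the longer of the two. For the barrier it reasoned that a double hydrogen shift of this type should be costly even with a stable product.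

Then the geometry of the saddle point. For the four bonds to hydrogen the calculation gives 1.25 Å for C7-H8 and 1.90 Å for C2-H4 and 1.54 Å for C8-H8 and 1.03 Å for O4-H4 at the transition state. H8 lies past the symmetric point, nearer C7 than C8, so the guess that its forming bond would be the longer of the two does not hold. On the meaning of the next numbers: bond orders are Wiberg bond orders in the IAO basis and charges are IAO charges, at B3LYP-D3(BJ)/def2-SVP on the data set's geometries. For the H8 transfer the calculation gives C7-H8 with a bond order of 0.57 at the transition state and C8-H8 with a bond order of 0.29. For the H4 transfer it gives C2-H4 with a bond order of 0.18 and O4-H4 with a bond order of 0.68. Comparing across the two transfers: C7-H8 is further along than C2-H4 at the transition state, and at the transition state, O4-H4 is less advanced than C8-H8. Over all four: on average the four forming and breaking bonds stand at 43% of their change in bond order at the transition state. The charges there show C2 with a charge of -0.63 e and H4 with a charge of 0.31 e.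

Energies come next, and a convention is needed: what follows is electronic energy at B3LYP-D3/TZVP in the gas phase wherever nothing else is named, with each barrier counted from the reactant as the data set optimised it on its own. The saddle point and the energies, at B3LYP-D3/TZVP, come from the RGD1 data set, which assigned the saddle point to this reaction with a trained classifier and reports no path followed from it at a DFT level; ours, on the data set's geometries, are the bond orders and charges, at B3LYP-D3(BJ)/def2-SVP. The calculation gives a barrier of 65.4 kcal/mol in electronic energy at B3LYP-D3/TZVP in the gas phase (above the reactant as the data set optimised it on its own). Between the two sides it gives a reaction energy of -15.5 kcal/mol in electronic energy at B3LYP-D3/TZVP in the gas phase (between the molecules of the two sides, each as the data set optimised it on its own). For the way back it gives a reverse barrier of 81.0 kcal/mol in electronic energy at B3LYP-D3/TZVP in the gas phase (above the product as the data set optimised it on its own).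

The verdicts, item by item. On the position of the transition state: the blind forecast that the transition state would be central holds: this is a central transition state. On the forming bond to H8: the blind forecast of 1.38 Å for C7-H8 at the transition state is 0.13 Å longer than the calculated value and counts as a hit. On the breaking bond to H8: the forecast of 1.30 Å for C8-H8 is 0.24 Å shorter than the calculated value. On the barrier: the blind forecast of 42.0 kcal/mol for the barrier in electronic energy at B3LYP-D3/TZVP in the gas phase (above the reactant as the data set optimised it on its own) lies 23.4 kcal/mol under the calculated value.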